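Take a close look at `C[c:2]1[n:4][n:7](-c2cccc(Br)c2)[c:6](=O)[o:3]1` before anything else. The molecule holds a five-membered ring with a bromophenyl group on one of its nitrogens. That nitrogen is N7, and its neighbour N4 is joined to C2. C2 carries the methyl group and is bonded to the ring oxygen O3. C6 stands between O3 and N7 and carries the carbonyl oxygen outside the ring. Here is the step you are going to follow: `C[c:2]1[n:4][n:7](-c2cccc(Br)c2)[c:6](=O)[o:3]1>>C[C:2]#[N+:4][N-:7]c1cccc(Br)c1.O=[C:6]=[O:3]`. As drawn, from left to right, this step is a loss of carbon dioxide from a 1,3,4-oxadiazol-2(3H)-one to a nitrile imine. Two bonds break, C2-O3 and N7-C6, and you can see that C6 leaves with O3 in one small molecule while C2, N4 and N7 stay in the other.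

What would you forecast from these structures alone? The forecaster reasoned that the delocalisation in the ring would have to be paid for along the path. It argued that the amide-like sharing of the N7 lone pair with the carbonyl would add to that bill. From that cost it guessed a height for the barrier. Stretching C2-O3 should let N4 and the methyl group support a growing positive character on C2. O3 should meanwhile be helped by the carbonyl next to it. The forecaster reasoned that N7-C6 would keep its link with the carbonyl and the aryl ring, and that it would resist lengthening until C2-O3 was largely gone. So C2-O3 should change ahead of N7-C6. The forecaster pictured a single stage over one transition state, with no hidden intermediate. It judged that the transition state should sit in the middle of the path, since breaking two bonds would demand much reorganisation of the electrons.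

Now to the calculation. The level is B3LYP-D3(BJ)/def2-SVP in the gas phase and the energies are given in electronic energy, unless something else is named; a barrier is counted from the minimum at the reactant end of the path. The bond orders are of Wiberg's kind, in the IAO basis. Keep your eye on C2-O3 and N7-C6. At 1% of the stretch of the path in which the bonds change the electronic energy at B3LYP-D3(BJ)/def2-SVP in the gas phase is 7.7 kcal/mol above the minimum at the reactant end of the path, with C2-O3 at 1.47 Å (bond order 0.98), N7-C6 at 1.41 Å (1.07).

Where does the transition state lie? The transition state comes at 54% of the stretch of the path in which the bonds change. Read C2-O3 and N7-C6 once more, here at the saddle point: at 54% of the stretch of the path in which the bonds change the electronic energy at B3LYP-D3(BJ)/def2-SVP in the gas phase is 53.7 kcal/mol above the minimum at the reactant end of the path, with C2-O3 at 2.28 Å (bond order 0.15), N7-C6 at 1.77 Å (0.52). Now set the two bonds side by side. At the transition state, C2-O3 is further along than N7-C6.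

How high is the barrier? The calculation gives a barrier in electronic energy above the minimum at the reactant end of the path at ωB97M-V/def2-TZVP//B3LYP-D3(BJ)/def2-SVP in the gas phase that comes to 59.3 kcal/mol. The path's own figure is a barrier in electronic energy above the minimum at the reactant end of the path at B3LYP-D3(BJ)/def2-SVP in the gas phase that comes to 53.7 kcal/mol. The blind forecast of 38.0 kcal/mol for the barrier in electronic energy above the minimum at the reactant end of the path at B3LYP-D3(BJ)/def2-SVP in the gas phase lies 15.7 kcal/mol under the calculated value.

On the position of that saddle point, the blind forecast that the transition state would be central does not hold: judged by how far the bond changes have come at the transition state, 70% on average (under 40% early, over 60% late), the transition state is late; the per cent of the stretch says where it lies on the way, which is another measure. And the sequence of C2-O3 and N7-C6? The blind forecast that C2-O3 would change before N7-C6 along the path has the numbers leaning in its favour: they put C2-O3 ahead, though not by enough on every measure for a firm call. The forecast that the path would run in one stage holds: the path has a single stage.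

At 54% of the stretch of the path in which the bonds change the path is not yet at its end: the energy there lies 16.3 kcal/mol above the minimum at the product end of the path. The step carries a reaction energy of 37.4 kcal/mol in electronic energy between the minima at the two ends of the path at B3LYP-D3(BJ)/def2-SVP in the gas phase.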